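A doubly bonded oxygen, an azide chain and a methylene carbon carrying a cyclopentyl group sit on or next to the reacting atoms of `O=[C:3]([N:6]=[N+:1]=[N-:9])[CH2:7]C1CCCC1>>[N:9]#[N:1].O=[C:3]=[N:6][CH2:7]C1CCCC1`. On the left stands the acyl azide `[N-:9]=[N+:1]=[N:6][C:3](=O)[CH2:7]C1CCCC1`. Its carbonyl carbon C3 carries the oxygen, the azide nitrogen N6 and the methylene carbon C7. The azide chain runs from N6 through N1 to N9, with a formal positive charge on the central N1 and a formal negative charge on the terminal N9, while N6 bears no formal charge and no hydrogen. C7 bears two hydrogens and the cyclopentyl group, whose ring of five carbon atoms is joined to C7 through a carbon with one hydrogen. On the right stand two molecules: dinitrogen `[N:9]#[N:1]`, made up of N9 and N1, and the isocyanate `O=[C:3]=[N:6][CH2:7]C1CCCC1`, in which C3 carries only the oxygen and N6, and N6 is bound to C3 and C7.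

The step drawn here, read from left to right, is a Curtius rearrangement.

Comparing the two sides atom by atom gives the account of the step. One bond forms and two break. C7-N6 is the new bond. C7-C3 breaks, and the methylene carbon with its cyclopentyl group passes from carbon to nitrogen. N6-N1 breaks, and this sets N1 and N9 free as a separate molecule. C3-N6 rises to a double bond, as the drawn isocyanate shows, and N1-N9 rises to the triple bond of dinitrogen. C7 exchanges a carbon neighbour for a nitrogen neighbour, and N6 exchanges a nitrogen neighbour for a carbon neighbour. C3 goes from three neighbours to two. The oxygen stays on C3, drawn with a double bond on both sides, and the hydrogens on C7 and the cyclopentyl group stay where they are, with the ring unchanged.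

At B3LYP-D3(BJ)/def2-SVP in the gas phase: electronic energies, counted from the minimum at the reactant end of the path; a bond's progress is the share made of its change in Wiberg bond order between the path's two ends. This step's barrier is 35.7 kcal/mol and its reaction energy -46.0 kcal/mol. At the saddle point C7-N6 measures 2.19 Å (bond order 0.16), C7-C3 measures 1.59 Å (bond order 0.78) and N6-N1 measures 1.81 Å (bond order 0.47). The 165 steps of its class, computed alike, have a median of 35% for how far the three forming and breaking bonds have come at the saddle point, and eight of ten lie between 33% and 36%; here it is 35% on the mean: this step lies at that median. Of these steps the half with a reaction energy of -47.7 kcal/mol or under has its saddle points at a median of 35%, the other half at 35%: within a point of each other: in this class the two halves do not part; this step is of the less downhill half. The 87 classes computed alike, cut in three by their median reaction energies: in the most downhill third (-107.9 kcal/mol to -31.5 kcal/mol) the classes' saddle points lie at a median of 27%, in the middle third at 39%, in the third at the uphill end (-9.5 kcal/mol to +39.7 kcal/mol) at 51%; this step's class, at -47.7 kcal/mol, is of the first third; for related steps textbooks know this direction, the more downhill the earlier the saddle point, as the Hammond postulate. A next step of this step's class has 2 points to allow for around the class's median: eight of ten or more of its steps keep within that. With the geometries unchanged, a better level, ωB97M-V/def2-TZVP, gives this step a barrier of 27.4 kcal/mol and a reaction energy of -53.8 kcal/mol. At ωB97M-V/def2-TZVP the median reaction energy for this step's class would be about -56 kcal/mol in place of -47.7 kcal/mol.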